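`CC(=O)OC[C:6]1=[C:5](C)[N:9](C)[C:3](=[O:7])[C:2]1=[O:4]`

I start with the ring. The reactant is a five-membered ring. C3 carries O7 as a carbonyl and is bonded to N9, so that carbonyl is an amide. N9 bears a methyl group. C2 carries O4 as a second carbonyl and is bonded to C3, so two carbonyl carbons sit side by side. C6 is bonded to C2 and bears the ester side chain. C5 bears a methyl group and is bonded to N9. C6 and C5 share the ring double bond.

I write the step down: `CC(=O)OC[C:6]1=[C:5](C)[N:9](C)[C:3](=[O:7])[C:2]1=[O:4]>>CC(=O)OC[C:6](/[C:5](C)=[N:9]/C)=[C:2]=[O:4].[C-:3]#[O+:7]`.

As drawn, from left to right, this step is a loss of carbon monoxide from a pyrrole-2,3-dione to an imidoylketene.

So what must happen? Two bonds must break: N9-C3 and C3-C2. C3 leaves with O7 as carbon monoxide, and C3-O7 rises to a triple bond. N9-C5 rises to a double bond. C2-C6 rises to a double bond. C6-C5 drops to a single bond.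

What would one expect from these structures alone? The forecaster reasoned that C3-C2 would be the weakest bond in the ring. It thought that O4 would take up the density developing at C2. To the forecaster, N9-C3 would be the stiffer bond, braced by the nitrogen lone pair. It expected the carbon-carbon bond to lengthen well ahead of the carbon-nitrogen bond. It pictured nitrogen releasing C3 in a second phase. The forecaster concluded that one transition state would open onto a two-stage descent. The forecaster argued that the barrier would come chiefly from cleaving C3-C2 while the amide bond would only begin to yield. That should put the transition state midway along the path.

Now I walk the path myself. Unless something else is named, an energy here is an electronic energy at B3LYP-D3(BJ)/def2-SVP in the gas phase, and a barrier is counted from the minimum at the reactant end of the path. Bond orders are Wiberg bond orders in the IAO basis.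

I look at C3 and its two ring bonds, N9-C3 and C3-C2. At 2% of the stretch of the path in which the bonds change the electronic energy at B3LYP-D3(BJ)/def2-SVP in the gas phase is 9.2 kcal/mol above the minimum at the reactant end of the path, with N9-C3 at 1.41 Å (bond order 1.08), C3-C2 at 1.71 Å (0.79).

Where does the transition state lie? The transition state lies at 61% of the stretch of the path in which the bonds change. The blind forecast that the transition state would be central does not hold: the two breaking bonds have made 78% of their change in bond order at the transition state, on average: by that measure (under 40% early, over 60% late) it is late; where it lies on the way, in per cent of the stretch, is another measure.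

How high is that saddle? The calculation returns a barrier in electronic energy above the minimum at the reactant end of the path at ωB97M-V/def2-TZVP//B3LYP-D3(BJ)/def2-SVP in the gas phase that comes to 47.8 kcal/mol. The path itself has a barrier in electronic energy above the minimum at the reactant end of the path at B3LYP-D3(BJ)/def2-SVP in the gas phase that comes to 51.0 kcal/mol. The blind forecast of 32.0 kcal/mol for the barrier in electronic energy above the minimum at the reactant end of the path at B3LYP-D3(BJ)/def2-SVP in the gas phase lies 19.0 kcal/mol under the calculated value.

Do N9-C3 and C3-C2 change together or one after the other? N9-C3 reaches half of its change at 39% of the stretch of the path in which the bonds change, and C3-C2 reaches half of its change at 41% of that stretch. The blind forecast that C3-C2 would change before N9-C3 along the path stays open: the calculation does not settle it.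

Next, the shape of the path. The forecast that the path would run in two stages holds: the path runs in two stages through a single transition state, with no minimum between them.

I go back to C3 and its bonds to N9 and C2. At 98% of the stretch of the path in which the bonds change the electronic energy at B3LYP-D3(BJ)/def2-SVP in the gas phase is 47.6 kcal/mol above the minimum at the reactant end of the path, with N9-C3 at 2.51 Å (bond order 0.12), C3-C2 at 2.83 Å (0.03). At 98% of that stretch the path is not yet at its end: the energy there lies 4.5 kcal/mol above the minimum at the product end of the path. The calculation finds a reaction energy in electronic energy between the minima at the two ends of the path at B3LYP-D3(BJ)/def2-SVP in the gas phase that comes to 43.1 kcal/mol. On the same geometries the more reliable ωB97M-V/def2-TZVP gives this step a reaction energy of +34.6 kcal/mol.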